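I start with the bonds in `O=C1CC[N+:5](=[CH2:8])[N-:1]1.C[C:6]#[C:7]CC#N>>C[C:6]1=[C:7](CC#N)[N:1]2C(=O)CC[N:5]2[CH2:8]1`. C8-C6 has to form. N1-C7 has to form. C8-N5 drops to a single bond, and C6-C7 drops to a double bond. On the left, N1 carries the negative formal charge, N5 carries the positive one, and C8 is the methylene end on N5. In the other molecule, C6 bears the methyl group and C7 bears the cyanomethyl group. The two new bonds close a five-membered ring through N1, N5, C8, C6 and C7. The ring with the carbonyl group stays in the product. As drawn, from left to right, this step is a 1,3-dipolar cycloaddition of an azomethine imine to an alkyne.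

I fix the structures now. The saddle point and the minima on both sides were optimised at B3LYP-D3(BJ)/def2-SVP, and every other level is a single point on those geometries. Two questions are open. How high is the barrier at the geometry's own level? How far does that number differ at each other level? I settle the convention: energies are given in electronic energy at B3LYP-D3(BJ)/def2-SVP in the gas phase and a barrier is counted from the separated molecules, unless something else is named.

My starting point is a barrier of 4.1 kcal/mol at B3LYP-D3(BJ)/def2-SVP in the gas phase, in electronic energy, above the separated molecules, with a reaction energy of -61.9 kcal/mol at B3LYP-D3(BJ)/def2-SVP in the gas phase, in electronic energy, between the separate, relaxed molecules of the two sides beside it.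

I stay with the same functional and change the basis set. Here I get a barrier of 3.2 kcal/mol at B3LYP-D3(BJ)/6-31G(d)//B3LYP-D3(BJ)/def2-SVP in the gas phase, in electronic energy, above the separated molecules, and with it a reaction energy of -60.9 kcal/mol at B3LYP-D3(BJ)/6-31G(d)//B3LYP-D3(BJ)/def2-SVP in the gas phase, in electronic energy, between the separate, relaxed molecules of the two sides. From B3LYP-D3(BJ)/def2-SVP to B3LYP-D3(BJ)/6-31G(d)//B3LYP-D3(BJ)/def2-SVP the barrier, counted from the separated molecules, moves by 0.9 kcal/mol: the two values count as about the same; both barriers are in electronic energy in the gas phase.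

Now I keep that basis set and change the functional. This step brings a barrier of 5.5 kcal/mol at M06-2X/6-31G(d)//B3LYP-D3(BJ)/def2-SVP in the gas phase, in electronic energy, above the separated molecules, along with a reaction energy of -63.0 kcal/mol at M06-2X/6-31G(d)//B3LYP-D3(BJ)/def2-SVP in the gas phase, in electronic energy, between the separate, relaxed molecules of the two sides. From B3LYP-D3(BJ)/def2-SVP to M06-2X/6-31G(d)//B3LYP-D3(BJ)/def2-SVP the barrier, counted from the separated molecules, rises by 1.4 kcal/mol; both barriers are in electronic energy in the gas phase.

I move on to another functional and another basis set. The next entry is a barrier of 7.2 kcal/mol at PBE0-D3(BJ)/def2-TZVP//B3LYP-D3(BJ)/def2-SVP in the gas phase, in electronic energy, above the separated molecules, paired with a reaction energy of -62.3 kcal/mol at PBE0-D3(BJ)/def2-TZVP//B3LYP-D3(BJ)/def2-SVP in the gas phase, in electronic energy, between the separate, relaxed molecules of the two sides. From B3LYP-D3(BJ)/def2-SVP to PBE0-D3(BJ)/def2-TZVP//B3LYP-D3(BJ)/def2-SVP the barrier, counted from the separated molecules, rises by 3.1 kcal/mol; both barriers are in electronic energy in the gas phase.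

I keep that basis set for one more functional. The calculation gives a barrier of 8.9 kcal/mol at ωB97M-V/def2-TZVP//B3LYP-D3(BJ)/def2-SVP in the gas phase, in electronic energy, above the separated molecules, and also a reaction energy of -59.4 kcal/mol at ωB97M-V/def2-TZVP//B3LYP-D3(BJ)/def2-SVP in the gas phase, in electronic energy, between the separate, relaxed molecules of the two sides. From B3LYP-D3(BJ)/def2-SVP to ωB97M-V/def2-TZVP//B3LYP-D3(BJ)/def2-SVP the barrier, counted from the separated molecules, rises by 4.8 kcal/mol; both barriers are in electronic energy in the gas phase.

One level remains, with its own functional and its own basis set. There I write down a barrier of 9.3 kcal/mol at ωB97X-D/6-311+G(d,p)//B3LYP-D3(BJ)/def2-SVP in the gas phase, in electronic energy, above the separated molecules, together with a reaction energy of -60.5 kcal/mol at ωB97X-D/6-311+G(d,p)//B3LYP-D3(BJ)/def2-SVP in the gas phase, in electronic energy, between the separate, relaxed molecules of the two sides. From B3LYP-D3(BJ)/def2-SVP to ωB97X-D/6-311+G(d,p)//B3LYP-D3(BJ)/def2-SVP the barrier, counted from the separated molecules, rises by 5.2 kcal/mol; both barriers are in electronic energy in the gas phase.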